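In `C[c:9]1nc[cH:6][n:2][n:4]1.CO[C:8]#[CH:7]>>CO[c:8]1[c:9](C)nc[cH:6][cH:7]1.[N:2]#[N:4]` the bonds to be made are C9-C8 and C6-C7, and the bonds to be broken are C9-N4 and N2-C6. As drawn, from left to right, this step is a Diels-Alder reaction of a triazine or pyridazine with an alkyne in which dinitrogen leaves in the same kinetic step. From the saddle point the path followed at this level leads down to the aromatic ring and dinitrogen and passes the bicyclic adduct's geometry without stopping at a minimum.

What are the two reactants? The ring partner `C[c:9]1nc[cH:6][n:2][n:4]1` is a six-membered ring of three nitrogens and three carbons, with N4 and N2 as its two adjacent nitrogens. The alkyne `[CH:7]#[C:8]OC` has its triple bond between C8 and C7.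

What sits at the reacting atoms? In the ring, C9 carries a methyl group and C6 a hydrogen. In the alkyne, C8 carries a methoxy group through its oxygen and C7 a hydrogen. C9 and C6 are linked through N4 and N2 on one side of the ring, and through the third nitrogen and the third carbon on the other.

What comes out? The product `CO[c:8]1[cH:7][cH:6]cn[c:9]1C` is a pyridine whose six ring atoms are C9, C8, C7, C6, the third carbon and the third nitrogen, with that nitrogen bonded to C9. The methyl and methoxy groups stand on adjacent ring atoms. The second product `[N:2]#[N:4]` is dinitrogen, made of N4 and N2, with a triple bond between them.

The geometries are those optimised in the gas phase, and a solvent model enters by single-point energies on them; every barrier is taken from the separated molecules; the level is B3LYP-D3(BJ)/def2-SVP throughout, and the kind of energy is electronic. For this step a barrier of 20.6 kcal/mol in a conductor-like polarizable continuum model of acetonitrile stands beside one of 21.1 kcal/mol in the SMD (solvation model based on density) continuum model of acetonitrile: the change of model shifts the barrier by +0.5 kcal/mol. Across the 208 steps counted in this class, the same change of model shifts the barrier by +0.9 kcal/mol in the median, and by +0.4 kcal/mol to +1.4 kcal/mol in eight of ten; this step is one of the counted; it lies within that span. If a further step of this class is in question, the class's rule gives that step's barrier in the SMD model of acetonitrile as the one in the conductor-like model of acetonitrile plus 0.9 kcal/mol; the margin that goes with the estimate is 0.5 kcal/mol, the span's greatest distance from the median; the margin tells how well the one model's barrier can stand in for the other's, nothing on either model's accuracy; at 0.5 kcal/mol the margin is over half of the median's 0.9 kcal/mol: the rule says which way the barrier shifts rather than how far. On the present step 20.6 kcal/mol plus 0.9 kcal/mol comes out at 21.5 kcal/mol, and the calculation in the SMD model of acetonitrile has 21.1 kcal/mol, and that leaves 0.4 kcal/mol, inside the margin; the barrier in the conductor-like model of acetonitrile, left as it is, lies 0.5 kcal/mol from the value computed in the SMD model of acetonitrile.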